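A: The forecaster saw the structures, the bonds that change, the level and the medium. It saw no energy and no length from the calculation. This is the step: `S=C(N)n1nc(c(Cc2cccc(Cl)c2)[c:7]1[O-:2])-c1ccc(cc1)[N+]([O-])=O.C[CH2:6][Br:8]>>[c:7]1([O:2][CH2:6]C)n(nc(-c2ccc(cc2)[N+](=O)[O-])c1Cc1cc(Cl)ccc1)C(=S)N.[Br-:8]`.

B: What can anyone read off that drawing?

A: In the substrate O2 carries the negative charge and sits on the ring carbon C7. In the bromoethane C6 carries Br8. O2-C6 forms and C6-Br8 breaks. The step is an SN2 attack on an alkyl halide by an aryloxide.

B: How did the forecaster reason toward a barrier?

A: The forecaster reasoned that O2 would be a weak nucleophile for an oxygen anion. It thought the ring would spread the charge of O2 as in a phenoxide. It argued that the thiocarbamoyl group and the nitrophenyl group should drain that charge further. It reasoned that the amino hydrogens would hold the charge on O2 and that the oxygen should partly give up this hold on turning toward C6. It expected the methyl group on C6 to add a further penalty. The forecaster concluded that this stabilised anion should meet a higher barrier than a hard localised alkoxide.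

B: And the geometry of the transition state?

A: The forecaster reasoned that a stabilised nucleophile and a less exothermic reaction should mean a fairly late transition state. It expected the breaking of C6-Br8 to be advanced. It expected O2-C6 to stay clearly above its final length. The forecaster guessed a length for each of those two bonds and a height for the barrier.

B: How high does the calculation put the barrier?

A: The coordinates and energies rest on the neural network potential OrbMol v2. The zero is the two partners' complex, in gas-phase electronic energy, except where stated. The computation shows a barrier of 24.3 kcal/mol. The blind guess of 21.0 kcal/mol for the barrier turned out 3.3 kcal/mol too low. The path began from a single initial conformer.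

B: What does the saddle point look like around C6?

A: The optimised structure has O2-C6-Br8 at 162° at the saddle. GFN2-xTB yielded both the charges and the Wiberg bond orders. On the oxygen side we have an O2-C6 bond order of 0.37 in the transition structure and a C7-O2 bond order of 1.26.

B: Which distances go with the oxygen side?

A: Two pictures give O2-C6 its values: O2-C6 at 1.47 Å in the path's last minimum, and O2-C6 at 1.96 Å at the transition state. The guess of 1.97 Å for O2-C6 lay 0.01 Å too long.

B: And the bond that breaks?

A: Its saddle point shows a C6-Br8 bond order of 0.44. The distances to compare are C6-Br8 at 1.97 Å at the start of the path and C6-Br8 at 2.55 Å in the transition state. The guess of 2.38 Å for C6-Br8 proved 0.17 Å too short. The potential aims to copy ωB97M-V/def2-TZVPD.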